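In `C[C@H:9](c1ccoc1)[OH:8].CC(C)[CH:5]=[O:7]>>C[C:9](c1ccoc1)=[O:8].CC(C)[CH2:5][OH:7]`, C9 bears a methyl group, a furan ring, the hydroxyl oxygen O8 and the hydrogen H9. The furan ring is joined to C9 through a ring carbon that has no bond to the ring oxygen. H8 is bonded to O8. The other molecule is an aldehyde: C5 bears an isopropyl group and one hydrogen and is double-bonded to O7.

Which atoms pass from one molecule to the other? The two sides of the arrow settle that. The ketone on the right no longer carries H9 or H8: C9 keeps its methyl group and its furan ring, and O8 bears no hydrogen. The alcohol on the right carries both, the former H9 on C5 and the former H8 on O7.

Which bonds have to change for this? Two bonds break, H9-C9 and O8-H8. Two bonds form, H9-C5 and H8-O7. H9 passes from carbon to carbon, and H8 passes from oxygen to oxygen.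

What becomes of the two carbon-oxygen bonds? C9-O8 rises to a double bond, so the alcohol carbon becomes a ketone carbon. C5-O7 drops to a single bond, so the aldehyde carbon becomes a methylene carbon bearing the isopropyl group and O7. C9 is a stereocentre on the left and has three neighbours on the right, so the stereocentre is gone.

What stays untouched? The furan ring, the methyl group and the isopropyl group keep every bond they have as drawn. No carbon-carbon bond forms or breaks, and no atom bears a formal charge on either side.

What kind of exchange is this? Each side holds one alcohol and one carbonyl compound. On the left the alcohol is secondary and the carbonyl compound is the aldehyde; on the right the alcohol is primary and the carbonyl compound is the ketone. The reaction is one step, so all of these bond changes belong to one saddle point.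

Energies are electronic, at B3LYP-D3(BJ)/def2-SVP; the barrier is counted from the complex of the two partners; each number in a solvent rests on single points at the gas-phase geometries and is set against the gas phase; 0.5 kcal/mol or less counts as about the same.

For this hydrogen exchange the calculation finds a barrier of 26.7 kcal/mol in the gas phase.

For acetonitrile, the conductor-like model leaves the barrier unchanged to the tenth of a kcal/mol; SMD lowers it by 0.4 kcal/mol: both count as about the same as in the gas phase.

For toluene, the conductor-like model raises the barrier by 0.1 kcal/mol; SMD lowers it by 0.4 kcal/mol: both count as about the same as in the gas phase.

Acetonitrile and toluene leave the barrier about where the other does, 0.1 kcal/mol apart, both in the conductor-like model.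

By charge is meant the IAO charge.

The named atoms are C9, O8, H9 and H8 of the alcohol as drawn on the left and C5 and O7 of the aldehyde: H9-C9 and O8-H8 break, H9-C5 and H8-O7 form, C9-O8 rises to a double bond and C5-O7 drops to a single bond.

Signs aside, the named atoms bear about as much charge at the transition state as at the reactant end of the path.

Of every 100 steps computed alike whose named atoms bear about as much charge, signs aside, at the transition state, acetonitrile in the conductor-like model lowers the barrier in 47, leaves it about the same in 35 and raises it in 18: this step is one of the 35 with about the same barrier; in SMD acetonitrile leaves this step's barrier about the same.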